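`COC[N:6]=[N+:3]=[N-:9].COC(=O)C[C:2](C)=[CH2:5]`

Notes on this azide step, for later use. Begin with the ring: five atoms take part, N6, N3 and N9 from the azide and C5 and C2 from the alkene, and the bonds change inside that ring of five. N6 is the nitrogen that carries the methoxymethyl group, N3 is the central nitrogen with the formal plus charge, and N9 is the terminal nitrogen with the formal minus charge. On the alkene, C5 is the bare methylene end of the double bond. C2 is the inner carbon, and it carries a methyl group and a methylene that leads to the methyl ester. The reaction as drawn: `COC[N:6]=[N+:3]=[N-:9].COC(=O)C[C:2](C)=[CH2:5]>>COC[N:6]1[N:3]=[N:9][C@@:2](C)(CC(=O)OC)[CH2:5]1`. As drawn, from left to right, this step is a 1,3-dipolar cycloaddition of an azide to an alkene.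

Reading the drawing: N6 ends up joined to C5 and N9 ends up joined to C2, so two bonds form and the ring closes. The two new bonds are thus N6-C5 at the methylene end and N9-C2 at the substituted end. C5-C2 drops to a single bond. N6-N3 drops to a single bond too. The product is drawn with a five-membered ring holding three nitrogens in a row and two carbons, and with no formal charges left. C2 is now a ring carbon with four different neighbours: N9, C5, the methyl group and the ester arm. The methyl ester and the methoxymethyl group are carried along unchanged as drawn.

Energies and bond orders come in from here on. What follows is electronic energy at B3LYP-D3(BJ)/def2-SVP in the gas phase, with each barrier counted from the complex of the two partners, wherever nothing else is named. Bond orders are Wiberg bond orders in the IAO basis.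

Watch N6 against C5 and N9 against C2. Once 2% of the stretch of the path in which the bonds change lies behind, the electronic energy at B3LYP-D3(BJ)/def2-SVP in the gas phase has come to 10.7 kcal/mol above the complex of the two partners; N6-C5 measures 2.52 Å (bond order 0.06), N9-C2 measures 2.62 Å (0.05). The path has a single stage.

Where does the transition state lie? The transition state comes at 43% of the stretch of the path in which the bonds change.

How high is that transition state? The climb comes out as a barrier of 19.8 kcal/mol at B3LYP-D3(BJ)/def2-SVP in the gas phase, in electronic energy, above the complex of the two partners. Beside it stands a barrier of 25.1 kcal/mol at ωB97M-V/def2-TZVP//B3LYP-D3(BJ)/def2-SVP in the gas phase, in electronic energy, above the complex of the two partners.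

How far have the two forming bonds come at the transition state? Early or late is judged here by the bond orders: on average the two forming bonds have come 34% of their way at the transition state (early under 40%, late over 60%), which makes it early; the place on the way, in per cent of the stretch, is a second measure.

Then back to N6-C5 and N9-C2: once 50% of the stretch of the path in which the bonds change lies behind, the electronic energy at B3LYP-D3(BJ)/def2-SVP in the gas phase has come to 19.4 kcal/mol above the complex of the two partners; N6-C5 measures 2.11 Å (bond order 0.40), N9-C2 measures 2.08 Å (0.42). At 50% of that stretch the path is not yet at its end: the energy there lies 43.2 kcal/mol above the minimum at the product end of the path. The calculation gives a reaction energy of -23.8 kcal/mol at B3LYP-D3(BJ)/def2-SVP in the gas phase, in electronic energy, between the minima at the two ends of the path.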